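Take the step as drawn: `CCOC(=O)[CH2:5][C:1](=[O:4])[N-:9][N+:2](C)(C)C>>CCOC(=O)[CH2:5][N:9]=[C:1]=[O:4].C[N:2](C)C`. What sits on the reacting atoms? C1 is a carbonyl carbon, double-bonded to O4 and joined on its two other sides to C5 and N9. C5 is a methylene carbon that carries the ethyl ester group. N9 bears a formal negative charge, and its neighbour N2 bears a formal positive charge and three methyl groups. On the right, N9 is bonded to C5 and C1, C1 still holds O4, and N2 stands apart in a neutral amine with its three methyl groups. Which bonds have to change? C5-N9 forms, C5-C1 breaks and N9-N2 breaks, while C1-N9 rises to a double bond.

The step drawn here, read from left to right, is a Curtius-type rearrangement of an N-acyl aminimide, the carbon group passing from the acyl carbon to nitrogen as the tertiary amine leaves.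

Before trusting any barrier for this step, a sceptic asks what it is a barrier of. The saddle point and the minima on both sides were optimised at B3LYP-D3(BJ)/def2-SVP, and each other level named here is a single point on those geometries. How high is the saddle point, and how much of that figure belongs to the level chosen? The level is B3LYP-D3(BJ)/def2-SVP in the gas phase, the energies are given in electronic energy and a barrier is counted from the reactant at its lowest located minimum, unless something else is named.

The calculation gives this step a 35.0 kcal/mol barrier above the reactant at its lowest located minimum, in electronic energy at B3LYP-D3(BJ)/def2-SVP in the gas phase. What happens if the functional stays and the basis set changes? That single point comes to a 32.4 kcal/mol barrier above the reactant at its lowest located minimum, in electronic energy at B3LYP-D3(BJ)/def2-TZVP//B3LYP-D3(BJ)/def2-SVP in the gas phase. And if the basis set stays and the functional changes? This single point brings a 42.4 kcal/mol barrier above the reactant at its lowest located minimum, in electronic energy at ωB97X-D/def2-SVP//B3LYP-D3(BJ)/def2-SVP in the gas phase.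

What about the two ends of the step, apart from the saddle point? Here the starting figure is a -17.3 kcal/mol reaction energy between the separate, relaxed molecules of the two sides, in electronic energy at B3LYP-D3(BJ)/def2-SVP in the gas phase. The change of basis set brings a -18.8 kcal/mol reaction energy between the separate, relaxed molecules of the two sides, in electronic energy at B3LYP-D3(BJ)/def2-TZVP//B3LYP-D3(BJ)/def2-SVP in the gas phase. The change of functional brings a -16.8 kcal/mol reaction energy between the separate, relaxed molecules of the two sides, in electronic energy at ωB97X-D/def2-SVP//B3LYP-D3(BJ)/def2-SVP in the gas phase.

How large is each shift of the barrier, measured from the level of the geometry? Take the basis set first: going from B3LYP-D3(BJ)/def2-SVP to B3LYP-D3(BJ)/def2-TZVP//B3LYP-D3(BJ)/def2-SVP, in electronic energy in the gas phase, lowers the barrier, counted from the reactant at its lowest located minimum, by 2.6 kcal/mol. Then the functional: going from B3LYP-D3(BJ)/def2-SVP to ωB97X-D/def2-SVP//B3LYP-D3(BJ)/def2-SVP, in electronic energy in the gas phase, raises the barrier, counted from the reactant at its lowest located minimum, by 7.4 kcal/mol.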